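Student: This open chain with two ketone groups and a carbon bearing two hydroxyl groups reacts in one step, so what happens in that step, and how far can its barrier differ between two kinds of calculation?

Tutor: Let us begin with the groups at the reacting atoms, in the reaction as drawn: `C[C:6](C(=O)C[CH:3](O)O)=[O:4]>>C[C:6]1([OH:4])C(=O)C[C:3]1(O)O`. What is called its class here: steps of two public data sets, computed anew, whose bonds form, break and change in order between the same elements and in the same pattern as this one's.

The reacting carbons stand at the two ends of the stretch that links them. C6 carries a methyl group and the carbonyl oxygen O4, and its other neighbour is the carbon of a second ketone group. C3 carries two hydroxyl groups and the hydrogen H3, and its carbon neighbour is a methylene group. That methylene group is attached to the second ketone carbon, so the reactant is an open chain of five carbon atoms with the two carbonyl groups side by side. Neither side of the reaction carries a formal charge, and the two structures are isomers: no atom is gained or lost.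

Now take the bonds, one at a time. C3-C6 forms, and O4-H3 forms. C3-H3 breaks. C6-O4 drops to a single bond. All four changes belong to the same step, in which H3 passes from a carbon to an oxygen. At the saddle point the reacting atoms C3, H3, O4 and C6 form a ring of four atoms.

The product holds a new ring of four carbon atoms, closed by the C3-C6 bond, with the second ketone group still in it. C6 now bears a hydroxyl group made of O4 and the former H3 beside its methyl group, and C3 bears its two hydroxyl groups and no hydrogen.

The geometries come from B3LYP-D3(BJ)/def2-SVP; the barriers, electronic energies in the gas phase, count from the minimum at the reactant end of the path. The barrier of this step: 94.4 kcal/mol at M06-2X/def2-TZVP; 93.4 kcal/mol at ωB97M-V/def2-TZVP; the move, -1.0 kcal/mol. The 95 steps of its class computed alike show -0.4 kcal/mol in the median for that change, eight of ten between -1.8 kcal/mol and +0.6 kcal/mol: this step lies inside that span. The class's median move, -0.4 kcal/mol, is small: what counts on a next step of this class computed alike is the allowance: the barrier at M06-2X/def2-TZVP with the median added came within 1.4 kcal/mol of the barrier at ωB97M-V/def2-TZVP in eight of ten or more of these steps. On this step itself 94.4 kcal/mol with the median added gives 94.0 kcal/mol, 0.6 kcal/mol from the 93.4 kcal/mol at ωB97M-V/def2-TZVP: within that allowance; with nothing added the two barriers lie 1.0 kcal/mol apart; this step is itself among the 95 steps counted.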